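On the left of `C/[CH:1]=[CH:3]\[CH:5]=[O:9].C[C:4](c1ccccc1)=[CH2:8]>>C[C@@H:1]1[CH:3]=[CH:5][O:9][C@@:4](C)(c2ccccc2)[CH2:8]1` a methyl group sits on C1, and C1 is joined through C3 to C5, the aldehyde carbon that bears O9. In the second molecule C4 carries a methyl group and a phenyl group, while its neighbour C8 is a bare methylene end.

Which bonds have to change? C1-C8 forms and O9-C4 forms, closing a ring of six atoms. C8-C4 drops to a single bond, C5-O9 drops to a single bond and C1-C3 drops to a single bond, while C3-C5 rises to a double bond. The step drawn here, read from left to right, is a hetero-Diels-Alder reaction of a heterodiene with an alkene.

What would one look for before any number? The forecaster reasoned that the enal would be only a modest electron-poor diene and that the alkene would be only weakly enriched. The barrier should rest on that weak pairing. Two pi bonds traded for two sigma bonds should release energy. That gain should shrink because one carbon-oxygen double bond would become a single bond and C4 would become a quaternary carbon.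

How high is the climb, then? What follows is electronic energy at ωB97M-V/def2-TZVP on geometries from B3LYP-D3(BJ)/def2-SVP in the gas phase, with each barrier counted from the separated molecules, wherever nothing else is named. The calculation finds a 21.4 kcal/mol barrier at ωB97M-V/def2-TZVP//B3LYP-D3(BJ)/def2-SVP in the gas phase, in electronic energy, above the separated molecules. On the height of this climb, the blind forecast of 26.0 kcal/mol for the barrier in electronic energy above the separated molecules at ωB97M-V/def2-TZVP//B3LYP-D3(BJ)/def2-SVP in the gas phase proved 4.6 kcal/mol too high.

What happens to that number when the kind of energy changes? Zero-point vibration brings a 23.2 kcal/mol barrier at ωB97M-V/def2-TZVP//B3LYP-D3(BJ)/def2-SVP in the gas phase, in electronic energy with zero-point energy, above the separated molecules. The enthalpy of activation is the heat taken up at constant pressure on going from the reactants to the transition state. Enthalpy comes to a 22.4 kcal/mol barrier at ωB97M-V/def2-TZVP//B3LYP-D3(BJ)/def2-SVP in the gas phase, in enthalpy, above the separated molecules. Free energy gives a 37.3 kcal/mol barrier at ωB97M-V/def2-TZVP//B3LYP-D3(BJ)/def2-SVP in the gas phase, in free energy (harmonic, 1 atm), above the separated molecules. The low modes after Grimme bring a 37.6 kcal/mol barrier at ωB97M-V/def2-TZVP//B3LYP-D3(BJ)/def2-SVP in the gas phase, in free energy (low modes after Grimme, 1 atm), above the separated molecules. Moving the standard state yields a 35.4 kcal/mol barrier at ωB97M-V/def2-TZVP//B3LYP-D3(BJ)/def2-SVP in the gas phase, in free energy (harmonic, 1 M), above the separated molecules. With the low modes after Grimme, that move yields a 35.7 kcal/mol barrier at ωB97M-V/def2-TZVP//B3LYP-D3(BJ)/def2-SVP in the gas phase, in free energy (low modes after Grimme, 1 M), above the separated molecules.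

And if the count begins somewhere else? The two partners also form a complex at the reactant end of the path, a minimum of its own. From that minimum the calculation has a 27.4 kcal/mol barrier at ωB97M-V/def2-TZVP//B3LYP-D3(BJ)/def2-SVP in the gas phase, in electronic energy, above the complex of the two partners. In free energy the same start yields a 31.9 kcal/mol barrier at ωB97M-V/def2-TZVP//B3LYP-D3(BJ)/def2-SVP in the gas phase, in free energy (harmonic, 1 M), above the complex of the two partners.

Where does the step lead? The path closes with a -19.9 kcal/mol reaction energy at B3LYP-D3(BJ)/def2-SVP in the gas phase, in electronic energy, between the minima at the two ends of the path. The path also closes with a -24.0 kcal/mol reaction energy at ωB97M-V/def2-TZVP//B3LYP-D3(BJ)/def2-SVP in the gas phase, in electronic energy, between the minima at the two ends of the path. The separated molecules yield a -33.4 kcal/mol reaction energy at ωB97M-V/def2-TZVP//B3LYP-D3(BJ)/def2-SVP in the gas phase, in electronic energy, between the separate, relaxed molecules of the two sides. The blind forecast of -23.0 kcal/mol for the reaction energy in electronic energy between the separate, relaxed molecules of the two sides at ωB97M-V/def2-TZVP//B3LYP-D3(BJ)/def2-SVP in the gas phase proved 10.4 kcal/mol too high.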